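We begin with a ring of six atoms, the ring in which the bonds change at the saddle point of `C[C:9]#[N:6].C=[CH:8][CH:7](C)[OH:4]>>C[CH:7]=[O:4].C=[CH:8]/[C:9](C)=[N:6]\[H]`. Let us walk round it on the board: C9, N6, H4, O4, C7, C8, and back to C9. On the left we have two separate molecules. In one, C9 carries a methyl group and is triply bonded to N6. In the other, O4 carries H4, and C7 carries O4, a methyl group and C8, the inner carbon of a vinyl group.

Now we read the right-hand side. Two bonds form, C9-C8 and N6-H4, and two break, C8-C7 and H4-O4. C7-O4 rises to a double bond, and C9-N6 is drawn as a double bond in the product. All of this belongs to the same step.

The saddle point and the minima on both sides were optimised at B3LYP-D3(BJ)/def2-SVP, and every other level here is a single point on those structures. Three questions go on the board. How high is this barrier at each level? What is the reaction energy at each level? What does the dispersion term contribute?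

We fix our convention now: barriers are counted from the separated molecules; unless something else is named they are given in electronic energy, in the gas phase, at B3LYP-D3(BJ)/def2-SVP. We take the geometry's own level to start with, where the calculation gives a 49.3 kcal/mol barrier in electronic energy above the separated molecules at B3LYP-D3(BJ)/def2-SVP in the gas phase. For the two sides of the step, we write down a reaction energy of 0.6 kcal/mol in electronic energy between the separate, relaxed molecules of the two sides at B3LYP-D3(BJ)/def2-SVP in the gas phase.

The next entry on our list is a 55.1 kcal/mol barrier in electronic energy above the separated molecules at B3LYP/def2-SVP//B3LYP-D3(BJ)/def2-SVP in the gas phase. The two sides of the step come to a reaction energy of 0.9 kcal/mol in electronic energy between the separate, relaxed molecules of the two sides at B3LYP/def2-SVP//B3LYP-D3(BJ)/def2-SVP in the gas phase. That brings us to the dispersion question: at B3LYP-D3(BJ)/def2-SVP, in electronic energy, the D3(BJ) dispersion term lowers the barrier, counted from the separated molecules, by 5.8 kcal/mol.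

Two levels remain, each with a new functional and a new basis set, on the same optimised structures. The saddle point now stands at a 62.7 kcal/mol barrier in electronic energy above the separated molecules at M06-2X/def2-TZVP//B3LYP-D3(BJ)/def2-SVP in the gas phase. For the two sides, we note a reaction energy of 7.2 kcal/mol in electronic energy between the separate, relaxed molecules of the two sides at M06-2X/def2-TZVP//B3LYP-D3(BJ)/def2-SVP in the gas phase. Against our starting level the entry is this: set against B3LYP-D3(BJ)/def2-SVP, M06-2X/def2-TZVP//B3LYP-D3(BJ)/def2-SVP raises the barrier, counted from the separated molecules, by 13.4 kcal/mol, both in electronic energy in the gas phase.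

For the saddle point we now write a 63.1 kcal/mol barrier in electronic energy above the separated molecules at ωB97M-V/def2-TZVP//B3LYP-D3(BJ)/def2-SVP in the gas phase. The two sides come to a reaction energy of 5.1 kcal/mol in electronic energy between the separate, relaxed molecules of the two sides at ωB97M-V/def2-TZVP//B3LYP-D3(BJ)/def2-SVP in the gas phase. We close the column with the shift: set against B3LYP-D3(BJ)/def2-SVP, ωB97M-V/def2-TZVP//B3LYP-D3(BJ)/def2-SVP raises the barrier, counted from the separated molecules, by 13.8 kcal/mol, both in electronic energy in the gas phase.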